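`O=[C:7]1[CH2:3]/[C:6](=C/OC(F)(F)F)[O:2]1>>O=[C:7]=[O:2].FC(F)(F)OC=[C:6]=[CH2:3]`

`CC(C)O/C=[C:6]1/[CH2:3][C:7](=O)[O:2]1>>CC(C)OC=[C:6]=[CH2:3].O=[C:7]=[O:2]`

As drawn, from left to right, either reaction is a loss of carbon dioxide from a 4-alkylidene beta-lactone to an allene.

The trifluoromethoxy member and the isopropoxy member share one core, a four-membered lactone ring. Its atoms are the ring oxygen O2, the carbonyl carbon C7, the methylene carbon C3 and the alkylidene carbon C6. C7 also carries the carbonyl oxygen outside the ring, and C6 carries an exocyclic double bond to a methine carbon. In both reactions the C3-C7 and O2-C6 bonds break, which opens the ring into two fragments. Neither reaction joins atoms that were unbonded. C7-O2 rises to a double bond, and with the carbonyl oxygen on C7 this fragment is carbon dioxide. C3-C6 rises to a double bond, so C3 and the methine carbon flank C6 as the ends of an allene, the second product. The one group that is changed stands on the methine carbon: a trifluoromethoxy group in the trifluoromethoxy member, an isopropoxy group in the isopropoxy member. Each group is bound through its oxygen. The methine carbon thus separates that oxygen from C6, an atom that loses a bond.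

Either member's barrier starts from the reactant at its lowest located minimum; at 1.0 kcal/mol or less a gap counts as too close to call; the kind of energy and the level stay the same throughout: electronic energy, at B3LYP-D3(BJ)/def2-SVP; the energies in both media rest on the geometries optimised in the gas phase.

For the trifluoromethoxy member the barrier in the gas phase is 54.5 kcal/mol, for the isopropoxy member it is 47.5 kcal/mol; between the two lies a gap of 7.0 kcal/mol, the isopropoxy member being the lower.

The trifluoromethoxy member's barrier stands at 54.5 kcal/mol and the isopropoxy member's at 46.3 kcal/mol in a conductor-like polarizable continuum model of acetonitrile, a gap of 8.2 kcal/mol with the isopropoxy member as the lower.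

From the gas phase to the conductor-like model of acetonitrile the trifluoromethoxy member's barrier moves by 0.0 kcal/mol and the isopropoxy member's by -1.2 kcal/mol; the gap, the isopropoxy member's barrier less the trifluoromethoxy member's, goes from -7.0 kcal/mol to -8.2 kcal/mol: a move of 1.2 kcal/mol.

With 48 pairs of 48 reactions of this class counted, the sizes of the moves have these medians: 2.4 kcal/mol for a barrier, 1.3 kcal/mol for a gap; for eight of ten gaps the move is 2.5 kcal/mol or less; 35 of the pairs have a gap that is called in the gas phase: in the conductor-like model of acetonitrile the order is kept in 31 of these, turned round in 1 and too close to call in 3; this pair is one of those counted.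

As for a further pair of this class, the gap in the gas phase stands for the gap in the conductor-like model of acetonitrile, give or take 2.5 kcal/mol in eight cases of ten; a barrier by itself moves by 2.4 kcal/mol in the median, more than a gap (1.3 kcal/mol) but less than twice as far; how true the continuum model is lies outside these numbers.

Worked on this pair: a move of 1.2 kcal/mol, within the allowance of 2.5 kcal/mol; the isopropoxy member has the lower barrier in the gas phase and in the conductor-like model of acetonitrile alike: the order holds.

How often such an estimate holds was counted on some computed cases of the class; for further cases it may hold less often.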